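`FC(F)(F)[C:4]([C@H:9](c1ccccc1)[CH2:5][CH:1]=[CH2:2])=[CH2:7]`

Start with what is drawn. C9 carries a phenyl group and one hydrogen, and it is bonded to both C4 and C5. C4 carries the trifluoromethyl group and has a double bond to the methylene end C7. C5 is a methylene linked to C1, and C1 has a double bond to the methylene end C2. Read along the chain C7, C4, C9, C5, C1, C2 and you have six carbons with a double bond at each end. The step as drawn is `FC(F)(F)[C:4]([C@H:9](c1ccccc1)[CH2:5][CH:1]=[CH2:2])=[CH2:7]>>FC(F)(F)/[C:4](=[CH:9]/c1ccccc1)[CH2:7][CH2:2][CH:1]=[CH2:5]`.

As drawn, from left to right, this step is a Cope rearrangement.

C2-C7 forms, joining the two ends of the chain, and C5-C9 breaks. C1-C5 rises to a double bond, and C9-C4 rises to a double bond. C2-C1 drops to a single bond, and C4-C7 drops to a single bond. On the product side, the phenyl and trifluoromethyl groups stand on the two carbons of the new internal alkene.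

The calculation finds a saddle point with the reacting atoms in a ring of six atoms, a chair, and this structure and the minima on both sides were optimised at B3LYP-D3(BJ)/def2-SVP. As someone planning a reaction, I have two questions. How high is the barrier, and how much does that number change from one level to another?

The level is B3LYP-D3(BJ)/def2-SVP in the gas phase and the energies are given in electronic energy, unless something else is named; a barrier is counted from the reactant at its lowest located minimum. The level of the geometry itself gives a barrier in electronic energy above the reactant at its lowest located minimum at B3LYP-D3(BJ)/def2-SVP in the gas phase that comes to 29.2 kcal/mol. A single point with another basis set gives a barrier in electronic energy above the reactant at its lowest located minimum at B3LYP-D3(BJ)/def2-TZVP//B3LYP-D3(BJ)/def2-SVP in the gas phase that comes to 29.7 kcal/mol. A single point with another functional and another basis set gives a barrier in electronic energy above the reactant at its lowest located minimum at ωB97X-D/6-311+G(d,p)//B3LYP-D3(BJ)/def2-SVP in the gas phase that comes to 36.2 kcal/mol.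

Now the reaction energies. For the step from left to right, the calculation starts with a reaction energy of -5.1 kcal/mol in electronic energy between the separate, relaxed molecules of the two sides at B3LYP-D3(BJ)/def2-SVP in the gas phase. Next comes a reaction energy of -4.5 kcal/mol in electronic energy between the separate, relaxed molecules of the two sides at B3LYP-D3(BJ)/def2-TZVP//B3LYP-D3(BJ)/def2-SVP in the gas phase. The third entry is a reaction energy of -3.5 kcal/mol in electronic energy between the separate, relaxed molecules of the two sides at ωB97X-D/6-311+G(d,p)//B3LYP-D3(BJ)/def2-SVP in the gas phase.

Back to the barrier, and to the shifts from the level of the geometry. In electronic energy in the gas phase, the change from B3LYP-D3(BJ)/def2-SVP to B3LYP-D3(BJ)/def2-TZVP//B3LYP-D3(BJ)/def2-SVP moves the barrier, counted from the reactant at its lowest located minimum, by 0.5 kcal/mol, which counts as about the same. In electronic energy in the gas phase, the change from B3LYP-D3(BJ)/def2-SVP to ωB97X-D/6-311+G(d,p)//B3LYP-D3(BJ)/def2-SVP raises the barrier, counted from the reactant at its lowest located minimum, by 7.0 kcal/mol.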